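`CO[C:7]1=[CH:8][C:6](=O)[C@@H:4]1[Si](C)(C)C`

A methoxy group sits on C7 and a trimethylsilyl group on C4, two neighbouring atoms of a four-membered carbon ring, and the carbonyl carbon C6 stands next to C4: `CO[C:7]1=[CH:8][C:6](=O)[C@@H:4]1[Si](C)(C)C>>CO/[C:7]([CH:8]=[C:6]=O)=[CH:4]/[Si](C)(C)C`. The step drawn here, read from left to right, is an electrocyclic ring opening of a cyclobutenone to a vinylketene. In the reactant `CO[C:7]1=[CH:8][C:6](=O)[C@@H:4]1[Si](C)(C)C` the ring runs C4, C6, C8, C7 and closes through the single bond between C7 and C4. Its one carbon-carbon double bond joins C7 to C8, so the methoxy oxygen is attached to a doubly bonded ring carbon, while C8 carries one hydrogen and no other group. C6 carries the carbonyl oxygen and has C4 and C8 as its ring neighbours. C4 is the stereocentre of the drawing: it bears one hydrogen, the silicon of the trimethylsilyl group, C6 and C7. The ring bond C6-C4 breaks, which opens the ring to a chain. C6-C8 rises to a double bond. C7-C4 rises to a double bond. C8-C7 drops to a single bond. The bonds to the methoxy oxygen, to silicon and to the carbonyl oxygen stay as drawn. New in the product `CO/[C:7]([CH:8]=[C:6]=O)=[CH:4]/[Si](C)(C)C` is a ketene unit, in which C6 bears two double bonds, one to oxygen and one to C8, and a carbon-carbon double bond at C7, where C4 now bears hydrogen and the trimethylsilyl group on the side opposite the methoxy group as drawn. Gas phase, electronic energies, barriers from the reactant at its lowest located minimum; the geometries come from B3LYP-D3(BJ)/def2-SVP. At B3LYP-D3(BJ)/def2-SVP this step's barrier is 21.1 kcal/mol, at ωB97M-V/def2-TZVP 23.7 kcal/mol: a move by +2.6 kcal/mol. The class's own record, 578 steps computed alike: a median move of +3.4 kcal/mol, eight of ten from +2.4 kcal/mol to +4.4 kcal/mol: this step lies inside that span. In eight of ten or more of these steps the class's median, added to the barrier at B3LYP-D3(BJ)/def2-SVP, gave the barrier at ωB97M-V/def2-TZVP to within 1.0 kcal/mol: on a next step of the class computed alike allow for that much. Held against this step: the sum, 24.5 kcal/mol, lies 0.8 kcal/mol from the barrier at ωB97M-V/def2-TZVP, 23.7 kcal/mol: inside the allowance.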